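What bonds change in the step `C/[N:6]=[CH:8]/[C:1](Oc1ccccc1)=[C:3](/C)[CH3:5]>>C[NH:6]/[CH:8]=[C:1](/Oc1ccccc1)[C:3](C)=[CH2:5]`, and what margin belongs on a further step of its class? H5-N6 has to be made and H5-C5 has to be broken. The step drawn here, read from left to right, is a [1,5] sigmatropic shift of hydrogen from a methyl group, cis to the imine carbon and facing the lone pair of nitrogen, to the nitrogen of a 1-azadiene, giving a dienamine.

The reactant `C/N=C/C(Oc1ccccc1)=C(C)C` is an open-chain azadiene, with double bonds at C8-N6 and C3-C1 and a single bond at C1-C8 between them. N6 carries a methyl group as its one substituent besides C8. C8 carries one hydrogen. C1 carries a phenoxy group, joined through its oxygen atom to a phenyl ring of six carbons. C3 carries two methyl groups, and the carbon of the one that supplies the migrating hydrogen is C5.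

The product `[CH2:5]=[C:3](C)/[C:1](=[CH:8]\[NH:6]C)Oc1ccccc1` is the dienamine. H5 passes from C5 to N6, which ends up with three single bonds: to the former H5, to its methyl group and to C8. C5 becomes a methylene end on C3. Along the chain, C5-C3 rises to a double bond and C1-C8 rises to a double bond. C3-C1 drops to a single bond, and C8-N6 drops to a single bond. The nitrogen end of the product is an amine nitrogen on a carbon-carbon double bond, and the far end is a terminal carbon-carbon double bond.

Both levels are run on one set of geometries, from B3LYP-D3(BJ)/def2-SVP; all energies are electronic energies in the gas phase; reaction energies are differences between the reactant and the product, each at its lowest located minimum. From M06-2X/def2-TZVP to ωB97M-V/def2-TZVP this step's reaction energy goes from 3.8 kcal/mol to 4.9 kcal/mol; that is a shift of +1.1 kcal/mol. In this class, with 71 steps counted, the same change of level shifts the reaction energy by +1.1 kcal/mol in the median, by +0.7 kcal/mol to +1.4 kcal/mol in eight of ten; this step is among those counted and lies inside that span. As to a further step of the class, the estimate of the reaction energy at ωB97M-V/def2-TZVP is the value at M06-2X/def2-TZVP plus 1.1 kcal/mol, allowing 0.4 kcal/mol (how far the span above reaches from its median); the margin tells how well the one level can stand in for the other in this class, not how accurate either is. On this step 3.8 kcal/mol plus 1.1 kcal/mol gives 4.9 kcal/mol, which is the value computed at ωB97M-V/def2-TZVP to the tenth.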